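The forecaster sees the drawn structures, the bonds that change, the level and the medium, and it sees no number of the calculation. We put the same drawing on the board: `C1CC[S:8]C1.C1CC1[CH2:5][Br:1]>>C1CC[S+:8]([CH2:5]C2CC2)C1.[Br-:1]`. As drawn, from left to right, this step is a bimolecular alkylation of a sulfide by an alkyl halide to a sulfonium salt. Partner A is `C1CC[S:8]C1`, which bears S8, and partner B is `[Br:1][CH2:5]C1CC1`, which bears Br1 and C5.

Let us read the drawing slowly. Partner A is a five-membered ring. Its one heteroatom is S8, with two ring carbons as neighbours. Partner B carries a three-membered ring. That ring bears a methylene carbon, C5, and C5 holds Br1. On the right of the arrow S8 carries a formal positive charge and three carbons, and Br1 stands alone as an anion. So two things must happen at C5: S8-C5 forms and C5-Br1 breaks.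

Now the forecaster's reasoning, from these structures alone. The forecaster reasoned that C5 is a primary carbon and should be open to attack from the back. It reasoned that sulfur should be a soft, polarizable attacker and that bromide should leave well. The forecaster argued that the three-membered ring should ease the step slightly. It thought that a cyclic sulfide should still attack less readily than an amine, and it inferred a barrier from that balance. The forecaster pictured a trigonal C5 with the two partial bonds stretched to one common length. It expected the products to lie only slightly below the reactants or near them, and it concluded that the transition state should be central.

Now the calculation, beginning with the geometry at C5. For the bond that forms, the optimised structures have S8-C5 measuring 1.84 Å at the product end of the path and S8-C5 measuring 2.69 Å at the transition state. The forecast of 2.45 Å for S8-C5 came out 0.24 Å too short. The bond that breaks opens with C5-Br1 measuring 2.01 Å at the reactant end of the path and stands at the saddle point with C5-Br1 measuring 2.66 Å at the transition state. The forecast of 2.45 Å for C5-Br1 came out 0.21 Å too short. The saddle point also shows an angle S8-C5-Br1 of 153° at the transition state.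

How far have the two bonds come at that point? We need a measure for that. By bond order is meant the Wiberg bond order in the IAO basis, by charge the IAO charge, at B3LYP-D3(BJ)/ma-def2-SVP (with p functions on hydrogen). In the calculation the saddle point has S8-C5 with a bond order of 0.27 at the transition state and C5-Br1 with a bond order of 0.37. Read as progress, S8-C5 has made 28% of its change in bond order, and C5-Br1 has made 62% of its change in bond order. On average the two forming and breaking bonds stand at 45% of their change in bond order. On the same footing the step carries a synchronicity of 0.62 at the transition state. Along the path the bonds change in one stage. The blind forecast that the transition state would be central holds: the saddle point is central.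

Where does the charge go on the way there? Br1 is the atom to watch, and the calculation sets a charge of -0.16 e on Br1 at the reactant end of the path beside a charge of -0.71 e on Br1 at the transition state. At the other end of the forming bond we have a charge of -0.03 e on S8 at the reactant end of the path and a charge of 0.13 e on S8 at the transition state. The central carbon comes with a charge of -0.23 e on C5 at the reactant end of the path and a charge of -0.10 e on C5 at the transition state. Counted by partner, partner A has given up 0.22 e of charge at the transition state, and partner B has taken up 0.22 e of charge at the transition state.

Which pair of frontier orbitals lies closer? The calculation places the HOMO of partner A at -6.2 eV at B3LYP-D3(BJ)/ma-def2-SVP (with p functions on hydrogen) opposite the LUMO of partner B at -0.6 eV at B3LYP-D3(BJ)/ma-def2-SVP (with p functions on hydrogen). The gap from the HOMO of partner A to the LUMO of partner B at B3LYP-D3(BJ)/ma-def2-SVP (with p functions on hydrogen), 5.5 eV, is smaller than the gap from the HOMO of partner B to the LUMO of partner A at B3LYP-D3(BJ)/ma-def2-SVP (with p functions on hydrogen), 8.0 eV.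

The climb is the remaining item on the board, and it needs a convention. Unless something else is named, an energy here is an electronic energy at ωB97M-V/def2-TZVP on geometries from B3LYP-D3(BJ)/ma-def2-SVP (with p functions on hydrogen) in a conductor-like polarizable continuum model of acetonitrile, and a barrier is counted from the separated molecules; the geometries were optimised in that medium too. Who pays for the shapes at the saddle point? In the calculation, the electronic distortion energy of partner B at B3LYP-D3(BJ)/ma-def2-SVP (with p functions on hydrogen) in a conductor-like polarizable continuum model of acetonitrile, 16.7 kcal/mol, is larger than that of partner A, 0.1 kcal/mol. In the same computed terms, the 0.1 kcal/mol of electronic energy to distort partner A, the 16.7 kcal/mol of electronic energy to distort partner B and the electronic interaction energy of -9.5 kcal/mol between them add up to the barrier of 7.3 kcal/mol in electronic energy above the separated molecules at B3LYP-D3(BJ)/ma-def2-SVP (with p functions on hydrogen) in a conductor-like polarizable continuum model of acetonitrile. Then the height of the barrier itself, level by level. On the computed surface, the barrier in electronic energy above the separated molecules in a conductor-like polarizable continuum model of acetonitrile, always with the saddle point and the minima on both sides as optimised at B3LYP-D3(BJ)/ma-def2-SVP (with p functions on hydrogen), comes to 7.3 kcal/mol at B3LYP-D3(BJ)/ma-def2-SVP (with p functions on hydrogen), 8.3 kcal/mol at B3LYP-D3(BJ)/def2-TZVP, 15.2 kcal/mol at M06-2X/def2-TZVP, 15.0 kcal/mol at ωB97X-D/def2-TZVP and 15.0 kcal/mol at ωB97M-V/def2-TZVP. The blind forecast of 21.0 kcal/mol for the barrier in electronic energy above the separated molecules at ωB97M-V/def2-TZVP//B3LYP-D3(BJ)/ma-def2-SVP (with p functions on hydrogen) in a conductor-like polarizable continuum model of acetonitrile came out 6.0 kcal/mol too high.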